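In `n1c([c:4]([O-:5])c(nc1OC1CCC1)C)OC1CCC1.[Br:6][CH2:8]C=C>>c1(nc([c:4]([O:5][CH2:8]C=C)c(n1)OC1CCC1)C)OC1CCC1.[Br-:6]`, O5 carries the negative charge and sits on the ring carbon C4, whose two ring neighbours bear a methyl group and a cyclobutyloxy group. C8 is the methylene carbon of the allyl bromide, bonded to Br6 and to a vinyl group. The ring of the substrate has six atoms, two of them nitrogen, and a second cyclobutyloxy group stands between those two nitrogens. What happens here is a substitution of halide by an aryloxide. Between the drawn structures, O5-C8 forms and C8-Br6 breaks.

The forecaster reasoned that the negative charge spread into the ring and that the two nitrogens stabilised it. It judged the oxygen a moderately weak nucleophile for an anion, which should raise the barrier. The forecaster reasoned that C8 was unhindered because it was primary. The vinyl group should stabilise the transition state by overlap of its pi system. Bromide was expected to be a good leaving group. The forecaster concluded that the step should be clearly exothermic and the transition state somewhat early to central.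

What do the two reacting bonds look like in each picture? The reactant has a C8-Br6 distance of 1.99 Å at the reactant end, and the product has O5-C8 of length 1.45 Å at the path's product end. The saddle point shows lengths of 2.12 Å for O5-C8 and 2.41 Å for C8-Br6 at the saddle point. The guess of 2.05 Å for O5-C8 proved 0.07 Å too short. The forecast of 2.35 Å for C8-Br6 was 0.06 Å too short. The charges and the Wiberg bond orders are those of GFN2-xTB. How far have these bonds changed at the transition state? Its two reacting bonds carry an O5-C8 bond order of 0.25 at the saddle point and a C8-Br6 bond order of 0.50. Which partner gives electrons? Between the two, the substrate has given up charge at the transition state, and the allyl bromide has taken up charge at the saddle point.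

How high is the barrier? Energies are gas-phase free energy (low modes treated after Grimme, at 298 K and 1 atm), measured from the two partners' complex, save where noted. Behind geometries and energies stands OrbMol v2, which is a neural network potential. The calculation arrives at a 9.7 kcal/mol barrier. The blind guess of 13.0 kcal/mol for the barrier proved 3.3 kcal/mol too high. The barrier belongs to one initial conformer. The potential approximates ωB97M-V with def2-TZVPD.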